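Which bonds have to be made and broken, and between which named atoms? Read them off the drawing: `C[N+:1](C)([C@@H:5](CCC(F)F)[CH3:9])[O-:7]>>FC(F)CC[CH:5]=[CH2:9].C[N:1](C)[OH:7]`. The step drawn here, read from left to right, is a Cope elimination. You can name them straight away: H9-O7 forms, while H9-C9 and C5-N1 break. What is the starting molecule? It is an amine oxide: N1 carries two methyl groups, O7 and C5, with a formal positive charge on N1 and a formal negative charge on O7. What sits on C5? One hydrogen, the methyl carbon C9, and a chain of two methylene groups that ends in a difluoromethyl group; C5 is a stereocentre as drawn. Where does H9 go? It passes from C9 to O7. C9-C5 rises to a double bond. One product is `[CH2:9]=[CH:5]CCC(F)F`, a terminal alkene with C9 as its methylene end. The other, `C[N:1](C)[OH:7]`, is dimethylhydroxylamine, in which O7 bears the former H9, and neither product carries a formal charge. As its zero a barrier has the reactant at its lowest located minimum; every barrier here is an electronic energy at B3LYP-D3(BJ)/def2-SVP; every structure stays as optimised in the gas phase; a solvent model changes the energy alone. This step has a barrier of 20.5 kcal/mol in the gas phase and one of 22.3 kcal/mol in a conductor-like polarizable continuum model of toluene: the change of medium shifts the barrier by +1.8 kcal/mol. With 86 steps of this class counted, a median shift of +2.4 kcal/mol is found, and a span of +1.5 kcal/mol to +3.0 kcal/mol for eight of ten; this step is one of the counted; it lies within that span. Where a further step of this class comes in, add 2.4 kcal/mol to its barrier in the gas phase to estimate the one in the conductor-like model of toluene; that estimate has a margin of 0.9 kcal/mol, the farthest that the span runs from its median; that margin is on the change of medium alone. With this step's own numbers the rule reads 20.5 kcal/mol plus 2.4 kcal/mol, or 22.9 kcal/mol; the barrier computed in the conductor-like model of toluene is 22.3 kcal/mol; the gap, 0.6 kcal/mol, lies inside the margin; with nothing added the gap would be 1.8 kcal/mol. B3LYP-D3(BJ)/def2-SVP puts this step's gas-phase barrier too low: on the same geometries ωB97M-V/def2-TZVP gives 28.4 kcal/mol.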